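The groups at the reacting atoms can be read from the drawing, `C[N+:5](C)([O-:2])[CH2:1]/[CH:4]=[CH:9]/c1ccncc1>>C[N:5](C)[O:2][C@H:9](c1ccncc1)[CH:4]=[CH2:1]`: two methyl groups sit on N5, a pyridine ring sits on C9, joined through the ring carbon opposite the ring nitrogen, and C1 is a methylene carbon next to the double bond. As drawn, from left to right, this step is a [2,3]-Meisenheimer rearrangement of an allylic amine oxide.

The left side is one molecule, `C[N+:5](C)([O-:2])[CH2:1]/[CH:4]=[CH:9]/c1ccncc1`. In it N5 bears a formal positive charge and O2 a formal negative charge, and the atoms O2, N5, C1, C4 and C9 form an open chain of five, with the double bond, drawn trans, between C4 and C9. The right side is also one molecule, `[CH2:1]=[CH:4][C@H:9]([O:2][N:5](C)C)c1ccncc1`, an isomer of the reactant that carries no formal charges. One bond is new on the product side: C9-O2 forms, linking the two ends of that chain. One bond is gone: C1-N5 breaks, and N5 is a neutral nitrogen in the product. Within the three-carbon unit, C4-C1 rises to a double bond and C9-C4 drops to a single bond. C1 becomes the terminal methylene end of a vinyl group, and C9, which was an alkene carbon, is drawn as a stereocentre with O2 as its new substituent.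

Throughout this class one molecule becomes another; both reaction energies are taken between the reactant and the product, each at its lowest located minimum, the reactant side's energy being taken off the product side's; energies, geometries and harmonic frequencies alike come from B3LYP-D3(BJ)/def2-SVP, gas phase; each species counts as an ideal gas at 1 atm, 298.15 K; what is called the entropy term is minus the temperature times the change of entropy: plus where entropy is lost, minus where it is gained. In electronic energy the reaction energy is -12.8 kcal/mol, in free energy -14.6 kcal/mol: this step's correction comes to -1.8 kcal/mol. By itself the entropy term is -1.2 kcal/mol: no molecule is gained or lost, so almost none of the free motion becomes vibration, or vibration free motion; the rest of the correction, -0.6 kcal/mol, is zero-point energy and thermal enthalpy. Over 17,607 computed steps of every class in which one molecule becomes another (up to 26 non-hydrogen atoms), the middle one of the corrections is +0.1 kcal/mol; four in five stay between -1.6 kcal/mol and +3.1 kcal/mol; without a class to go by, the rule by the count of molecules gives the estimate: the electronic reaction energy itself, with a margin of 3.0 kcal/mol. Among 91 counted steps of this class the median correction is -1.8 kcal/mol; -2.5 kcal/mol to -1.0 kcal/mol holds four in five; this step's own correction lies inside that range. With the class known, take 1.8 kcal/mol off a further step's electronic reaction energy to get the one in free energy, with a margin of 0.8 kcal/mol (how far that range reaches from its median: at least four in five of the counted steps stay within that margin); what the margin covers is the correction's spread, not the error of a reaction energy. Here the rule by the count of molecules leaves -12.8 kcal/mol as it stands, and the calculation gives -14.6 kcal/mol: a gap of 1.8 kcal/mol, inside that rule's margin of 3.0 kcal/mol. With the class's median, -12.8 kcal/mol less 1.8 kcal/mol, the estimate for this step, -14.6 kcal/mol, meets the computed value to the tenth; on this step the class's rule is the closer of the two.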